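Start with the drawing, and look at what sits on the reacting atoms: `COC(=O)[CH:3]=[N+:6]=[N-:1].CC[C:7](C)=[S:4]>>CC[C@:7]1(C)[N:1]=[N:6][C@@H:3](C(=O)OC)[S:4]1`. As drawn, from left to right, this step is a 1,3-dipolar cycloaddition of a diazo compound to a thiocarbonyl group. What does C3 carry? It bears one hydrogen and a methyl ester group, and it is doubly bonded to N6, which has a formal plus charge and is joined to N1, with its formal minus charge. And the partner? In the thiocarbonyl compound, C7 bears a methyl group and an ethyl group and is doubly bonded to S4. Which bonds form, then? You draw two: C3-S4 and N1-C7. S4-C7 drops to a single bond. C3-N6 drops to a single bond as well. What do you have in the drawn product? A ring of five atoms, in the sequence C3, S4, C7, N1, N6, with no formal charge on either nitrogen. C3 and C7 are both stereocentres there, each drawn with one defined configuration. Barriers are told in electronic energy, at B3LYP-D3(BJ)/def2-SVP; barriers are heights above the separated molecules; the structures are the gas-phase ones throughout, and a solvent model is laid on them in single-point calculations. This step's barrier stands at 5.3 kcal/mol in the gas phase and at 6.4 kcal/mol in a conductor-like polarizable continuum model of toluene; that makes a shift of +1.1 kcal/mol. Taking the 46 counted steps of the class together, the median of the shifts is +0.9 kcal/mol, and +0.4 kcal/mol to +1.4 kcal/mol is the span of eight in ten; this step is one of the counted; it lies within that span. For a further step that belongs to this class, its barrier in the gas phase plus 0.9 kcal/mol stands for the one in the conductor-like model of toluene, plus or minus 0.5 kcal/mol, the farthest that the span runs from its median; such a margin leaves the continuum model's own error aside; at 0.5 kcal/mol the margin is over half of the median's 0.9 kcal/mol: the rule says which way the barrier shifts rather than how far. Taking this step as the case, 5.3 kcal/mol plus 0.9 kcal/mol is 6.2 kcal/mol; in the conductor-like model of toluene the calculation finds 6.4 kcal/mol, so that 0.2 kcal/mol lies between the two, inside the margin; had nothing been added, 1.1 kcal/mol would lie between the two.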